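In `CCOC(=O)[C:7]([CH:2]=[CH2:9])=[N+:4]=[N-:6]>>CCOC(=O)[C:7]1=[CH:2][CH2:9][N:6]=[N:4]1`, C7 carries three groups as drawn: the ethyl ester group through its carbonyl carbon, the vinyl group through C2, and the diazo unit through N4.

The step drawn here, read from left to right, is a 1,5-electrocyclisation of a vinyldiazo compound to a 3H-pyrazole.

In the reactant `[CH2:9]=[CH:2][C:7](=[N+:4]=[N-:6])C(=O)OCC`, C2 bears one hydrogen and the vinyl group ends in the methylene carbon C9. The diazo unit runs through N4, which has a formal positive charge, to the terminal N6, which has a formal negative charge. C9 and N6 are the two chain ends that meet, and the new bond C9-N6 forms. In the same step C9-C2 drops to a single bond and C2-C7 rises to a double bond, while the carbon-nitrogen bond at C7 is drawn single in the product. The product `CCOC(=O)[C:7]1=[CH:2][CH2:9][N:6]=[N:4]1` is a five-membered ring of C7, C2, C9, N6 and N4 with no formal charges. In it C9 is a ring methylene bonded to N6, and C7 bears the ester group.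

Electronic energies in the gas phase, barriers from the reactant at its lowest located minimum; both levels on geometries from B3LYP-D3(BJ)/def2-SVP.

32.4 kcal/mol at M06-2X/def2-TZVP, 29.0 kcal/mol at ωB97M-V/def2-TZVP: this step's barrier moves by -3.4 kcal/mol between the two.

Among the 65 steps of its class computed alike the median move is -3.4 kcal/mol; between -3.8 kcal/mol and -3.0 kcal/mol lie eight of ten: this step lies inside that span.

The barrier at ωB97M-V/def2-TZVP of a next step computed alike is estimated by its barrier at M06-2X/def2-TZVP with the class's median added, give or take 0.4 kcal/mol: it held in eight of ten or more of these steps.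

This step's own barriers, 32.4 kcal/mol at M06-2X/def2-TZVP and 29.0 kcal/mol at ωB97M-V/def2-TZVP, differ by 3.4 kcal/mol; once the median is added the distance is 0.0 kcal/mol (the sum: 29.0 kcal/mol): within the allowance.

This step is one of the 65 steps counted.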